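Start with what the drawing shows. In `C#[C:4][N:6](O)[C:9](N)=[O:5]` the nitrogen N6 carries three things: a hydroxyl group, the ethynyl carbon C4 and the carbonyl carbon C9. C9 in turn bears an amino group and the doubly bonded oxygen O5. C4 is the inner carbon of a terminal alkyne. In the product `C#[C:4][O:5]/[C:9](N)=[N:6]/O` the ethynyl group sits on O5, and N6, still holding its hydroxyl group, is doubly bonded to C9. So the ethynyl group moves across the urea unit. The new bond is C4-O5, which forms. The old link N6-C4 breaks. N6-C9 rises to a double bond, and C9-O5 drops to a single bond. At the transition state the reacting atoms C4, N6, C9 and O5 make a ring of four atoms.

What would one expect from these structures alone? The forecaster reasoned that a shift through four centres should be demanding, because the migrating carbon would have to keep hold of both heteroatoms while the pi system of the urea rearranges. It thought that the linear alkyne carbon could bridge two atoms more easily than a saturated carbon would. The forecaster judged reactant and product to be of like stability, so it expected no pull from the product side to ease the climb. The forecaster pictured the migrating carbon roughly equidistant from N6 and O5 at the saddle point, so the two bonds should change in concert. It expected the saddle point near the middle of the path, and it expected one continuous reorganisation.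

Now follow the calculated path. Two conventions apply throughout: energies are given in electronic energy at B3LYP-D3(BJ)/def2-SVP in the gas phase, unless something else is named, and a barrier is counted from the minimum at the reactant end of the path, and the bond orders are of Wiberg's kind, in the IAO basis.

The place to look is the top of the path, where C4 sits between its two partners. There, 54% into the stretch of the path in which the bonds change, the electronic energy at B3LYP-D3(BJ)/def2-SVP in the gas phase stands at 66.5 kcal/mol above the minimum at the reactant end of the path; C4-O5 is 1.52 Å long (bond order 0.74), N6-C4 is 1.66 Å long (0.63). On the location of the saddle point, the blind forecast that the transition state would be central holds: judged by how far the bond changes have come, the transition state is central.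

For the height of the climb the path shows a barrier of 66.5 kcal/mol in electronic energy above the minimum at the reactant end of the path at B3LYP-D3(BJ)/def2-SVP in the gas phase. A single-point energy on the same geometry returns a barrier of 64.5 kcal/mol in electronic energy above the minimum at the reactant end of the path at ωB97M-V/def2-TZVP//B3LYP-D3(BJ)/def2-SVP in the gas phase. Set against the first of these values, the blind forecast of 42.0 kcal/mol for the barrier in electronic energy above the minimum at the reactant end of the path at B3LYP-D3(BJ)/def2-SVP in the gas phase lies 24.5 kcal/mol under the calculated value.

Which of the two sigma bonds moves ahead of the other? The blind forecast that the two bonds would change together along the path is one that the numbers lean against: the bond orders at the saddle point put the forming of C4-O5 ahead of the breaking of N6-C4, though the lead is not wide enough on every measure for a firm call.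

Next, look at the product end of the stretch and ask where C4 stands relative to O5 and N6 there. The calculation finds that 99% into the stretch of the path in which the bonds change, the electronic energy at B3LYP-D3(BJ)/def2-SVP in the gas phase stands at 43.6 kcal/mol above the minimum at the reactant end of the path; C4-O5 is 1.34 Å long (bond order 1.05), N6-C4 is 2.17 Å long (0.07).

That leaves the overall form of the path between the two ends: the blind forecast that the path would run in one stage holds: along the path the bonds change in one stage.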